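`C=CC[N:4]=[N+:1]=[N-:2].FC(F)(F)OC[C:9]#[CH:5]>>C=CC[n:4]1[n:1][n:2][cH:5][c:9]1COC(F)(F)F`

`C=CC[N:4]=[N+:1]=[N-:2].c1cc(C[C:9]#[CH:5])co1>>C=CC[n:4]1[n:1][n:2][cH:5][c:9]1Cc1ccoc1`

Taken from left to right as drawn, the one reaction is a 1,3-dipolar cycloaddition of an azide to an alkyne and so is the other.

The trifluoromethoxy member and the 3-furyl member differ in one group: the trifluoromethoxy group of the one stands where the 3-furyl group of the other stands. The left-hand side of each reaction holds two molecules. One is allyl azide, the same in both members, with the allyl group on N4 and the azide chain running from N4 through N1 to N2. The other is a terminal alkyne, with its triple bond between C9 and C5 and a hydrogen on C5. The right-hand side of each reaction is one molecule, built on a five-membered triazole ring that runs through N4, N1, N2, C5 and C9. In both members the right-hand side has two bonds that the left-hand side lacks: N4-C9 and N2-C5. No pair of atoms bonded on the left-hand side comes apart, but the C9-C5 triple bond is gone, and a ring bond joins those two atoms. The formal charges on N1 and N2 are gone as well. The changed group sits further off on both sides: a methylene carbon separates it from C9, so it stands not on an atom whose bonds change but on a neighbour of one.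

Which member has the lower, that is the more negative, reaction energy is said only for differences above 1.0 kcal/mol; structures are not part of the comparison: reactants and products are the gas-phase ones in both media; for both members the reaction energy is taken between the separate, relaxed molecules of the two sides, right-hand side less left-hand side; the four reaction energies are electronic energies, computed at B3LYP-D3(BJ)/def2-SVP.

The trifluoromethoxy member has a reaction energy of -79.4 kcal/mol in the gas phase, the 3-furyl member one of -78.1 kcal/mol; the two differ by 1.3 kcal/mol, with the trifluoromethoxy member the lower.

In a conductor-like polarizable continuum model of acetonitrile the reaction energy of the trifluoromethoxy member is -80.1 kcal/mol and that of the 3-furyl member -79.4 kcal/mol; the two differ by 0.7 kcal/mol: too close to call.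

The 3-furyl member's reaction energy less the trifluoromethoxy member's equals the energy of an exchange on paper, in which the 3-furyl member's reaction runs forwards and the trifluoromethoxy member's backwards.

Putting the conductor-like model of acetonitrile in place of the gas phase shifts the trifluoromethoxy member's reaction energy by -0.7 kcal/mol and the 3-furyl member's by -1.3 kcal/mol: the difference goes from +1.3 kcal/mol to +0.7 kcal/mol, a change of 0.6 kcal/mol.

For 420 pairs from 327 reactions of the class, a pair's difference changes by a median of 0.4 kcal/mol, against 1.2 kcal/mol for a reaction energy alone, both as sizes; in eight pairs out of ten the change is 1.0 kcal/mol or less; 264 pairs can be ranked in the gas phase, and in the conductor-like model of acetonitrile the ranking is unchanged in 215, reversed in 1 and lost, as too close, in 48; this pair was itself counted.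

For a pair of the class that was not counted, the difference in the gas phase serves as the estimate in the conductor-like model of acetonitrile, to within 1.0 kcal/mol eight times out of ten; the lower member stays the lower in 215 of 264 pairs that can be ranked; single reaction energies are shifted at least twice as much, 1.2 kcal/mol against 0.4 kcal/mol in the median; the 1.0 kcal/mol reflects how the differences scatter, not how accurate the continuum model is.

This pair's own difference changes by 0.6 kcal/mol between the two settings, within the rule's 1.0 kcal/mol; the trifluoromethoxy member lies lower in the gas phase, while in the conductor-like model of acetonitrile no lower member can be named.

How often such an estimate holds was counted on some computed cases of the class; for further cases it may hold less often.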